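On seeing the structures, the forecaster thought of a cyano-group transfer within a four-membered arrangement of reacting atoms. The forecaster reasoned that such a four-centre rearrangement should be costly in the absence of any catalyst or solvent. It reasoned that the bending of the nitrile would add to that cost, and the barrier it named was expected to cover both. On the geometry, the forecaster argued that the nitrogen would have to engage the nitrile carbon in order to pull the cyano group loose, so that the new bond should be fairly developed at the saddle point. The bond from the nitrogen to the enamine carbon was expected to be substantially stretched there. The forecaster judged that the transition state would be central.

The drawn structures set the frame for what follows. The reactant is `C=[C:1]([NH:9]C)[C@H:6](O)[C:8]#N`, and the products are `C=[C:1]=[CH:6]O` and `C[NH:9][C:8]#N`. In the reactant N9 is bonded to C1, C1 to C6, and C6 to C8, the carbon of the cyano group. Between reactant and products N9-C8 forms, while C6-C8 breaks and N9-C1 breaks. C6-C1, drawn single in the reactant, rises to a double bond in the allene product. The four atoms N9, C1, C6 and C8 make up the ring of the transition state.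

For the geometry of that ring, the calculation gives N9-C8 at 1.47 Å and C6-C8 at 1.69 Å and N9-C1 at 2.11 Å at the transition state. A word on definitions is needed before the electronic description: by bond order is meant the Wiberg bond order in the IAO basis, by charge the IAO charge, at B3LYP-D3(BJ)/def2-SVP on the data set's geometries. On that basis the calculation gives N9-C8 with a bond order of 0.90 at the transition state, C6-C8 with a bond order of 0.66 and N9-C1 with a bond order of 0.39. The fourth bond of the ring appears as C6-C1 with a bond order of 1.18. On the share of change in each bond: N9-C8 has made 74% of its change in bond order, and N9-C1 has made 63% of its change in bond order. For the carbon-carbon bond to the cyano group, C6-C8 has made 35% of its change in bond order. Over the set, on average the three forming and breaking bonds stand at 58% of their change in bond order, and the calculation gives a synchronicity of 0.80 at the transition state.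

The energies need their convention stated: the level is B3LYP-D3/TZVP in the gas phase and the energies are given in electronic energy, unless something else is named; a barrier is counted from the reactant as the data set optimised it on its own. The saddle point and the energies, at B3LYP-D3/TZVP, come from the RGD1 data set, which assigned the saddle point to this reaction with a trained classifier and reports no path followed from it at a DFT level; ours, on the data set's geometries, are the bond orders and charges, at B3LYP-D3(BJ)/def2-SVP. What is shown, then, is a saddle point with the provenance just described. For the step as drawn the calculation gives an 85.2 kcal/mol barrier in electronic energy at B3LYP-D3/TZVP in the gas phase (above the reactant as the data set optimised it on its own). For the balance of the two sides it gives a reaction energy in electronic energy at B3LYP-D3/TZVP in the gas phase (between the molecules of the two sides, each as the data set optimised it on its own) that comes to 37.1 kcal/mol. For the back reaction it gives a reverse barrier of 48.1 kcal/mol in electronic energy at B3LYP-D3/TZVP in the gas phase (above the separate products, each as the data set optimised it on its own).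

The verdicts can now be taken item by item. On the forming bond: the blind forecast of 1.85 Å for N9-C8 at the transition state is 0.38 Å longer than the calculated value. On the bond between nitrogen and the enamine carbon: the forecast of 1.95 Å for N9-C1 is 0.16 Å shorter than the calculated value. On the position of the saddle point: the blind forecast that the transition state would be central holds: the transition state is central. On the height of the barrier: the blind forecast of 48.0 kcal/mol for the barrier in electronic energy at B3LYP-D3/TZVP in the gas phase (above the reactant as the data set optimised it on its own) lies 37.2 kcal/mol under the calculated value.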